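How high is the barrier for this step, and how far does the number differ from one level of theory to the next?

Let us begin with the bonds to be made and broken, and read them off the drawing: `Fc1c(F)c(F)c([N+:10](=[CH2:1])[CH-:8]/[CH:4]=[CH:2]\[CH3:6])c(F)c1F>>Fc1c(F)c(F)c([N:10]([CH3:1])/[CH:8]=[CH:4]\[CH:2]=[CH2:6])c(F)c1F`. H6-C6 breaks and H6-C1 forms, which carries H6 from C6 to C1. The chain between them changes as well. On the left, N10 carries a formal positive charge and a double bond to C1, and C8 carries a formal negative charge. On the right, both charges are gone. N10-C1 drops to a single bond, C2-C4 drops to a single bond, C6-C2 rises to a double bond and C4-C8 rises to a double bond. The ring with its five fluorine atoms stays on N10 on both sides. The step drawn here, read from left to right, is a [1,6] shift of hydrogen from a methyl group, cis to the dipole on the far carbon of the vinyl group, to the methylene end of a vinyl azomethine ylide, giving an N-methyl-1-aminodiene.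

Now to your question. The saddle point and the minima on both sides were optimised at B3LYP-D3(BJ)/def2-SVP, and that is the geometry's own level. Every other level here is a single point on those geometries. Three things are open. How high is the barrier at the geometry's own level? What does each single point give for it? And what does each give for the reaction energy?

Unless something else is named, an energy here is an electronic energy at B3LYP-D3(BJ)/def2-SVP in the gas phase and a barrier is counted from the reactant at its lowest located minimum. The passage of H6 from C6 to C1 meets a 3.8 kcal/mol barrier above the reactant at its lowest located minimum, in electronic energy at B3LYP-D3(BJ)/def2-SVP in the gas phase. Across the whole step, the calculation has a reaction energy of -29.3 kcal/mol between the reactant and the product, each at its lowest located minimum, in electronic energy at B3LYP-D3(BJ)/def2-SVP in the gas phase.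

Two of the other levels share the basis set of the geometry's own level, and we take those next. Start with PBE0-D3(BJ)/def2-SVP. Its single point shows a 2.5 kcal/mol barrier above the reactant at its lowest located minimum, in electronic energy at PBE0-D3(BJ)/def2-SVP//B3LYP-D3(BJ)/def2-SVP in the gas phase. For the step as a whole, it has a reaction energy of -29.4 kcal/mol between the reactant and the product, each at its lowest located minimum, in electronic energy at PBE0-D3(BJ)/def2-SVP//B3LYP-D3(BJ)/def2-SVP in the gas phase. With B3LYP-D3(BJ)/def2-SVP as the reference, PBE0-D3(BJ)/def2-SVP//B3LYP-D3(BJ)/def2-SVP gives a barrier, counted from the reactant at its lowest located minimum, that is 1.3 kcal/mol lower, in electronic energy in the gas phase.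

Now take ωB97X-D/def2-SVP, again on those geometries. This single point carries a 3.6 kcal/mol barrier above the reactant at its lowest located minimum, in electronic energy at ωB97X-D/def2-SVP//B3LYP-D3(BJ)/def2-SVP in the gas phase. Beside it stands a reaction energy of -32.6 kcal/mol between the reactant and the product, each at its lowest located minimum, in electronic energy at ωB97X-D/def2-SVP//B3LYP-D3(BJ)/def2-SVP in the gas phase. With B3LYP-D3(BJ)/def2-SVP as the reference, ωB97X-D/def2-SVP//B3LYP-D3(BJ)/def2-SVP moves the barrier, counted from the reactant at its lowest located minimum, by no more than 0.2 kcal/mol, in electronic energy in the gas phase: the two values count as about the same.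

The remaining level, M06-2X/6-311+G(d,p), has a basis set of its own. Here the passage of H6 meets a 5.5 kcal/mol barrier above the reactant at its lowest located minimum, in electronic energy at M06-2X/6-311+G(d,p)//B3LYP-D3(BJ)/def2-SVP in the gas phase. For the two ends of the step, this single point has a reaction energy of -33.4 kcal/mol between the reactant and the product, each at its lowest located minimum, in electronic energy at M06-2X/6-311+G(d,p)//B3LYP-D3(BJ)/def2-SVP in the gas phase. With B3LYP-D3(BJ)/def2-SVP as the reference, M06-2X/6-311+G(d,p)//B3LYP-D3(BJ)/def2-SVP gives a barrier, counted from the reactant at its lowest located minimum, that is 1.7 kcal/mol higher, in electronic energy in the gas phase.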